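`Cl[C:5]([CH:10]=[C:7]=[O:8])=[O:2].C[C:6](CC(F)F)=[O:9]>>C[C@:6]1(CC(F)F)[O:2][C:5](Cl)=[CH:10][C:7](=[O:8])[O:9]1`

`C[C:5](=[O:2])[CH:10]=[C:7]=[O:8].C[C:6](CC(F)F)=[O:9]>>C[C:5]1=[CH:10][C:7](=[O:8])[O:9][C@@:6](C)(CC(F)F)[O:2]1`

Read from left to right, both reactions drawn here are of one class: each is a [4+2] cycloaddition of an alpha-oxoketene with a carbonyl compound to a 1,3-dioxin-4-one.

Same in the chloro member and the methyl member: the ketone partner, where C6 is double-bonded to O9 and carries a methyl group and a difluoroethyl group. Also shared is the backbone of the other partner: C5 is double-bonded to O2 and singly bonded to C10, C10 is double-bonded to C7, and C7 is double-bonded to O8.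

In both members two bonds form, O2-C6 and C7-O9, and no bond breaks as drawn. O2-C5, C6-O9 and C10-C7 each drop to a single bond, while C5-C10 rises to a double bond.

The one group that differs sits on C5: chlorine in the chloro member, a methyl group in the methyl member. C5 forms neither new bond. It is directly bonded to O2, one end of O2-C6, and its own bonds O2-C5 and C5-C10 both change.

Each product is a six-membered ring running C6, O2, C5, C10, C7, O9. C6 carries both ring oxygens plus its methyl and difluoroethyl groups, C7 is a carbonyl carbon with O8, and C5 holds the chloro or methyl group on the ring double bond to C10.

The energies at both levels rest on the geometries optimised at B3LYP-D3(BJ)/def2-SVP; no lower barrier is named where the two lie within 1.0 kcal/mol; the numbers compared are electronic energies in the gas phase; both members' barriers are counted from the separated molecules.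

For the chloro member the barrier at M06-2X/def2-TZVP is 4.9 kcal/mol, for the methyl member it is 4.1 kcal/mol; the gap, 0.8 kcal/mol, is too close to call.

The chloro member's barrier stands at 4.0 kcal/mol and the methyl member's at 2.9 kcal/mol at ωB97M-V/def2-TZVP: the methyl member has the lower barrier, by 1.1 kcal/mol.

Set against M06-2X/def2-TZVP, ωB97M-V/def2-TZVP moves the chloro member's barrier by -0.9 kcal/mol and the methyl member's by -1.2 kcal/mol; the methyl member's barrier less the chloro member's makes a gap of -0.8 kcal/mol before the change and of -1.1 kcal/mol after, a move of 0.3 kcal/mol.

Among 628 counted pairs that 377 reactions of the class form, a single barrier moves by a median of 1.3 kcal/mol, the gap of a pair by a median of 0.3 kcal/mol, signs left aside; eight of ten gaps stay within 0.6 kcal/mol; the order that is called at M06-2X/def2-TZVP, in 302 pairs, stands at ωB97M-V/def2-TZVP in 245, is turned round in none and is too close to call in 57; this pair is one of those counted.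

As for a further pair of this class, take the gap at M06-2X/def2-TZVP as the estimate of the gap at ωB97M-V/def2-TZVP, usually to within 0.6 kcal/mol; the barriers themselves move at least twice as far: 1.3 kcal/mol in the median against 0.3 kcal/mol; the 0.6 kcal/mol comes from the spread of the gaps' moves and says nothing of the error of either level.

For this pair the gap's move is 0.3 kcal/mol: within the 0.6 kcal/mol that covers eight cases of ten; and an order that cannot be called at M06-2X/def2-TZVP is called at ωB97M-V/def2-TZVP: the lower barrier is the methyl member's.

How often such an estimate holds was counted on some computed cases of the class; for further cases it may hold less often.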